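Start at the reacting atoms as drawn. The diazo compound `C[CH:8]=[N+:6]=[N-:3]` has one methyl group and one hydrogen on its carbon C8; next to C8, N6 carries the formal positive charge, and the end nitrogen N3 carries the formal negative charge. The imine `C[C:1](C)=[N:2]CC#N` has two methyl groups on its carbon C1, and its nitrogen N2 bears a methylene group that carries a cyano group. The product side is the single ring compound `C[C@@H:8]1[N:6]=[N:3][N:2](CC#N)[C:1]1(C)C`. As drawn, from left to right, this step is a 1,3-dipolar cycloaddition of a diazo compound to an imine.

Two molecules on the left, one on the right, and no atom is lost. C8-C1 forms, joining the diazo carbon to the imine carbon. N3-N2 forms, joining the end nitrogen of the diazo unit to the imine nitrogen. These two new bonds close a five-membered ring that runs C8, N6, N3, N2, C1. C8-N6 drops to a single bond, and C1-N2 drops to a single bond. The formal charges on N6 and N3 are gone in the product, which is drawn neutral at every atom. C1 now carries its two methyl groups, C8 and N2. C8 now carries its methyl group, its hydrogen, N6 and C1, and it is drawn as a stereocentre with one configuration. N2 now has C1, N3 and the methylene group as its neighbours.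

Each reaction energy is taken between the separate, relaxed molecules of the two sides; both levels are run on one set of geometries, from B3LYP-D3(BJ)/def2-SVP; electronic energies in the gas phase are used throughout. The reaction energy of this step is -26.2 kcal/mol at B3LYP-D3(BJ)/def2-SVP, -19.3 kcal/mol at B3LYP-D3(BJ)/def2-TZVP; the shift is +6.9 kcal/mol. For this class (68 counted steps), the median shift is +6.8 kcal/mol and eight of ten fall between +5.6 kcal/mol and +8.4 kcal/mol; this step, one of those counted, lies inside that span. With a further step of this class in hand, the estimate of the reaction energy at B3LYP-D3(BJ)/def2-TZVP is the value at B3LYP-D3(BJ)/def2-SVP plus 6.8 kcal/mol, allowing 1.6 kcal/mol (how far the span above reaches from its median); that margin is on the change of level alone. Worked on this step, -26.2 kcal/mol plus 6.8 kcal/mol makes -19.4 kcal/mol, against -19.3 kcal/mol at B3LYP-D3(BJ)/def2-TZVP, a gap of 0.1 kcal/mol, inside the margin. On the same geometries the more reliable ωB97M-V/def2-TZVP gives this step a reaction energy of -28.5 kcal/mol.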